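`C[C:4](=[O:6])[N:1](C)[SiH3:7]>>C/[C:4]([O:6][SiH3:7])=[N:1]\C`

`C[N:1]([SiH3:7])[CH:4]=[O:6]>>C/[N:1]=[CH:4]/[O:6][SiH3:7]`

Read from left to right, both reactions drawn here are of one class: each is a 1,3-shift of a silyl group from nitrogen to oxygen.

The single change between the two structures lies on C4: the methyl member carries a methyl group there, and the hydrogen member carries a hydrogen atom. Each reactant is an amide with C4 as its carbonyl carbon, double-bonded to O6 and single-bonded to N1. N1 also bears a methyl group, present in both members, and the silyl group, whose silicon atom is Si7. In both reactions Si7-O6 forms and Si7-N1 breaks. N1-C4 rises to a double bond, and C4-O6 drops to a single bond. The varied group therefore stands on the carbon between the two atoms that exchange Si7, next to both of them, and C4 itself is part of neither bond to Si7. Each product is a silyl imidate, with the silyl group on O6 and the methyl group still on N1.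

Gaps of 1.0 kcal/mol or less are left uncalled; the barriers are given in electronic energy, in the gas phase; the energies at both levels rest on the geometries optimised at B3LYP-D3(BJ)/def2-SVP; for either member a barrier is the height above the reactant at its lowest located minimum.

At M06-2X/def2-TZVP, the methyl member has a barrier of 12.7 kcal/mol and the hydrogen member one of 15.4 kcal/mol, a gap of 2.7 kcal/mol with the methyl member as the lower.

For the methyl member the barrier at ωB97M-V/def2-TZVP is 11.5 kcal/mol, for the hydrogen member it is 13.9 kcal/mol: the two lie 2.4 kcal/mol apart, and the methyl member has the lower barrier.

Set against M06-2X/def2-TZVP, ωB97M-V/def2-TZVP moves the methyl member's barrier by -1.2 kcal/mol and the hydrogen member's by -1.5 kcal/mol; with its sign, as the hydrogen member's barrier less the methyl member's, the gap reads +2.7 kcal/mol and then +2.4 kcal/mol: a move of 0.3 kcal/mol.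

Across 244 counted pairs of 171 reactions in this class, the sizes of the moves have these medians: 1.3 kcal/mol for a barrier, 0.3 kcal/mol for a gap; for eight of ten gaps the move is 0.7 kcal/mol or less; counted over the 154 pairs whose gap is called at M06-2X/def2-TZVP: the same order at ωB97M-V/def2-TZVP in 135, the other order in none, too close to call in 19; the count takes in this pair too.

When a further pair of the class is taken up, what the gap is at M06-2X/def2-TZVP serves as the estimate at ωB97M-V/def2-TZVP, and eight of ten stay within 0.7 kcal/mol of that; against a gap's 0.3 kcal/mol, a barrier's own median move is 1.3 kcal/mol: twice as much or more; these numbers leave aside how near either level comes to the truth.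

This pair's gap moves by 0.3 kcal/mol, within the allowance of 0.7 kcal/mol; the pair's order holds: the methyl member has the lower barrier at M06-2X/def2-TZVP and at ωB97M-V/def2-TZVP.

How often such an estimate holds was counted on some computed cases of the class; for further cases it may hold less often.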